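Before I look at any energy, I want to see which groups sit where in `C[C:6]#[N+:2][CH2-:4].C[C:1]#[C:5]c1ccc(C#N)cc1>>C[C:6]1=[N:2][CH2:4][C:5](c2ccc(C#N)cc2)=[C:1]1C`. On the left, C6 carries a methyl group and is bonded to N2, and N2 is bonded to the methylene end C4. In the alkyne, C1 carries a methyl group, and C5 carries a benzene ring with a cyano group in the para position. Two bonds form: C6-C1 and C4-C5. The product is a five-membered ring with one nitrogen in it. The two methyl-bearing carbons, C6 and C1, end up as neighbours, and the ring carbon C5 with its aryl group ends up bonded to the methylene carbon C4. C1-C5 and N2-C6 are each drawn triple on the left and double on the right.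

The step drawn here, read from left to right, is a 1,3-dipolar cycloaddition of a nitrile ylide to an alkyne.

For a chemist planning to make this ring, the open questions are plain ones. How high is the climb from the two partners sitting together to the saddle point? Does that height stay put when the same structures are handed to another method? And where does the path end?

Unless something else is named, an energy here is an electronic energy at ωB97M-V/def2-TZVP on geometries from B3LYP-D3(BJ)/def2-SVP in the gas phase, and a barrier is counted from the complex of the two partners. On that footing, the step has a barrier of 13.0 kcal/mol in electronic energy above the complex of the two partners at ωB97M-V/def2-TZVP//B3LYP-D3(BJ)/def2-SVP in the gas phase.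

Now for the other methods, all working on one and the same set of structures. With the saddle point and the minima on both sides kept as optimised at B3LYP-D3(BJ)/def2-SVP, the barrier in electronic energy above the complex of the two partners in the gas phase comes to 11.0 kcal/mol at B3LYP-D3(BJ)/def2-SVP, 12.5 kcal/mol at M06-2X/6-311+G(d,p), 11.8 kcal/mol at M06-2X/6-31G(d), 9.4 kcal/mol at PBE0-D3(BJ)/def2-SVP and 13.0 kcal/mol at ωB97M-V/def2-TZVP.

Each of these can be set beside the method that produced the geometries. For the first pair, in electronic energy in the gas phase, the change from B3LYP-D3(BJ)/def2-SVP to M06-2X/6-311+G(d,p)//B3LYP-D3(BJ)/def2-SVP raises the barrier, counted from the complex of the two partners, by 1.5 kcal/mol. For the second, in electronic energy in the gas phase, the change from B3LYP-D3(BJ)/def2-SVP to M06-2X/6-31G(d)//B3LYP-D3(BJ)/def2-SVP moves the barrier, counted from the complex of the two partners, by 0.8 kcal/mol, which counts as about the same. For the third, in electronic energy in the gas phase, the change from B3LYP-D3(BJ)/def2-SVP to PBE0-D3(BJ)/def2-SVP//B3LYP-D3(BJ)/def2-SVP lowers the barrier, counted from the complex of the two partners, by 1.6 kcal/mol.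

That leaves the end of the path, where the ring stands finished. The step shows a -84.2 kcal/mol reaction energy in electronic energy between the minima at the two ends of the path at B3LYP-D3(BJ)/def2-SVP in the gas phase. The path also carries a -90.1 kcal/mol reaction energy in electronic energy between the minima at the two ends of the path at ωB97M-V/def2-TZVP//B3LYP-D3(BJ)/def2-SVP in the gas phase.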